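What sits on the reacting atoms of `CCCC[N+:3]([B-:6](F)(F)[CH2:4][CH:5]=[CH2:2])=[CH2:9]>>CCCC[N:3]([B:6](F)F)[CH2:9][CH2:2][CH:5]=[CH2:4]`? B6 carries a formal negative charge and bears two fluorine atoms, N3 and the methylene carbon C4. N3 carries a formal positive charge, bears a butyl group and B6, and is double-bonded to the methylene carbon C9. C4 is joined to C5, a carbon with one hydrogen, and C5 is double-bonded to the terminal methylene carbon C2.

The step drawn here, read from left to right, is a transfer of the allyl group from boron to the imine carbon within the adduct of an allylborane with an imine, over a ring of six, giving an aminoborane.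

Which bonds change, and between which atoms? C2-C9 forms and C4-B6 breaks. C5-C4 rises to a double bond. C2-C5 drops to a single bond, and so does N3-C9.

What is new in the product, `[CH2:4]=[CH:5][CH2:2][CH2:9][N:3](CCCC)[B:6](F)F`? N3 now holds a four-carbon chain that contains the new C2-C9 bond and ends in the new alkene at C4. B6 bears three atoms, and neither N3 nor B6 carries a formal charge.

Both barriers are electronic energies in the gas phase, counted from the reactant at its lowest located minimum, on geometries from B3LYP-D3(BJ)/def2-SVP.

The barrier of this step: 5.8 kcal/mol at B3LYP-D3(BJ)/def2-SVP; 7.3 kcal/mol at B3LYP-D3(BJ)/def2-TZVP; the move, +1.5 kcal/mol.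

The moves of 192 steps computed alike in its class have the median +1.4 kcal/mol; the middle eight tenths reach from +1.0 kcal/mol to +1.9 kcal/mol: this step lies inside that span.

Take the barrier at B3LYP-D3(BJ)/def2-SVP of a next step computed alike and add the median of its class; the barrier at B3LYP-D3(BJ)/def2-TZVP should lie within 0.5 kcal/mol of that: eight of ten or more of the counted steps lay inside.

Before anything is added, this step's two barriers stand 1.5 kcal/mol apart; after the median is added the sum, 7.2 kcal/mol, stands 0.1 kcal/mol away, within the allowance.

This step is one of the 192 steps counted.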